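`C=C/[CH:5]=[N+:7](/C)[O-:2].N#CC[C:6]#[CH:9]>>C=C[C@H:5]1[N:7](C)[O:2][C:6](CC#N)=[CH:9]1`

`CC/[CH:5]=[N+:7](/C)[O-:2].N#CC[C:6]#[CH:9]>>CC[C@@H:5]1[N:7](C)[O:2][C:6](CC#N)=[CH:9]1`

The two reactions drawn here belong to one class: read from left to right, each is a 1,3-dipolar cycloaddition of a nitrone to an alkyne.

The single change between the two structures is the group on C5: the vinyl member carries a vinyl group there, a two-carbon chain with its own carbon-carbon double bond, and the ethyl member carries an ethyl group, a two-carbon chain with single bonds only. In each nitrone, C5 holds one hydrogen and is double-bonded to N7; N7 bears a methyl group and a formal positive charge; O2 sits on N7 with a formal negative charge. Both members share one alkyne: C6 and C9 are joined by a triple bond, C9 holds a hydrogen, and C6 bears a methylene group that ends in a cyano group. In both reactions two bonds form, C5-C9 and O2-C6, and no bond breaks. C5-N7 drops to a single bond, and the triple bond C9-C6 ends up as a double bond. The varied group therefore stands directly on a reacting atom, C5, one end of a new bond. Each product is a five-membered ring of C5, N7, O2, C6 and C9, with the methyl group on N7, the cyano-bearing chain on C6, and the vinyl or ethyl group on C5.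

The energies in both media rest on the geometries optimised in the gas phase; the zero of both barriers is the separated molecules; the numbers compared are electronic energies at B3LYP-D3(BJ)/def2-SVP; two barriers that lie 1.0 kcal/mol or less apart count as too close to call.

The vinyl member comes to a barrier of 7.8 kcal/mol in the gas phase, the ethyl member to one of 5.9 kcal/mol; the gap is 1.9 kcal/mol, and the lower barrier is the ethyl member's.

In a conductor-like polarizable continuum model of toluene, the vinyl member has a barrier of 10.4 kcal/mol and the ethyl member one of 8.3 kcal/mol: the ethyl member has the lower barrier, by 2.1 kcal/mol.

Between the gas phase and the conductor-like model of toluene the two barriers move by +2.6 kcal/mol (the vinyl member) and +2.4 kcal/mol (the ethyl member); the gap, the ethyl member's barrier less the vinyl member's, goes from -1.9 kcal/mol to -2.1 kcal/mol: a move of 0.2 kcal/mol.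

Over 266 counted pairs, made of 274 reactions of this class, a gap moves by 0.2 kcal/mol in the median where a barrier moves by 2.2 kcal/mol (sizes alone), and by 0.4 kcal/mol or less in eight pairs of ten; 183 of the pairs have a gap that is called in the gas phase: in the conductor-like model of toluene the order is kept in 173 of these, turned round in none and too close to call in 10; this pair is one of those counted.

As for a further pair of this class, what the gap is in the gas phase serves as the estimate in the conductor-like model of toluene, and eight of ten stay within 0.4 kcal/mol of that; a barrier by itself moves by 2.2 kcal/mol in the median, at least twice as far as a gap (0.2 kcal/mol); what is counted is what the change of medium does to a pair's gap, not the error of the continuum model.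

With 0.2 kcal/mol, the move of this pair's gap lies within the allowance of 0.4 kcal/mol; the ethyl member has the lower barrier in the gas phase and in the conductor-like model of toluene alike: the order holds.

How often such an estimate holds was counted on some computed cases of the class; for further cases it may hold less often.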